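`C/[C:3](=[N:7]\N)[NH:1][C:9](=O)O`

The ring of the reacting atoms at the saddle point has four atoms, N1, C3, N7 and C9, in the step `C/[C:3](=[N:7]\N)[NH:1][C:9](=O)O>>[H]/[N:1]=[C:3](\C)[N:7](N)[C:9](=O)O`. A class here gathers steps in which the same bonds change; in this step a carbon-nitrogen bond forms, a carbon-nitrogen bond breaks, a carbon-nitrogen single bond becomes a double bond and a carbon-nitrogen double bond becomes a single bond; its fellow members are steps that start from one molecule, from a public data set, recomputed here. For the class it counts which bonds change and which of them share an atom, nothing else in the molecule; no member has more than 9 non-hydrogen atoms. The reactant is an open chain. C3 carries a methyl group, a double bond to N7 and a single bond to N1. N7 has no hydrogen: besides C3 its one partner is an amino group. N1 carries one hydrogen and C9. C9 is a carboxyl carbon, with a carbonyl oxygen and a hydroxyl group on it, and it is the atom that changes partner. N1 and N7 are both bonded to C3, so C9 shifts between two nitrogens that flank the same carbon. N1-C9 breaks and C9-N7 forms. At C3, N1-C3 rises to a double bond and C3-N7 drops to a single bond. In the product N7 bears C3, the amino group and the carboxyl group, and N1 bears one hydrogen and the new double bond to C3. The two barriers are taken from the minimum at the reactant end of the path; one level serves throughout, B3LYP-D3(BJ)/def2-SVP in the gas phase, for geometries and harmonic frequencies too; in this class one molecule passes through the saddle point. Zero-point energy is what a molecule's vibrations keep at absolute zero; a barrier takes in its change from starting point to saddle point. In electronic energy the barrier is 50.1 kcal/mol, with zero-point energy 48.1 kcal/mol: this step's correction comes to -2.0 kcal/mol. Among 76 steps of this class the correction runs from -3.1 kcal/mol to -1.5 kcal/mol in four cases of five, with -2.2 kcal/mol as its median; the step told here lies inside that range. An estimate for a further step of the class: its electronic barrier with 2.2 kcal/mol taken off, give or take 0.9 kcal/mol; at least four counted steps in five bear that out. 50.1 kcal/mol less 2.2 kcal/mol leaves 47.9 kcal/mol; computed: 48.1 kcal/mol; the gap, 0.2 kcal/mol, lies inside the margin.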